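A forecaster could see the drawn structures and the bonds that change, and it could see no number from any calculation. The step is drawn as `CO/[CH:1]=[CH:9]/[CH:5]=[CH:3]\[CH:10]=[CH:2]/[CH2:7]C(F)(F)F>>CO[CH2:1]\[CH:9]=[CH:5]/[CH:3]=[CH:10]\[CH:2]=[CH:7]\C(F)(F)F`. On the left, C7 carries H7 and the trifluoromethyl group, C1 carries the methoxy group, and C9, C5, C3, C10 and C2 link the two ends. Reading the drawing from left to right, H7-C7 breaks and H7-C1 forms. C9-C1, C3-C5 and C2-C10 each drop to a single bond, and C5-C9, C10-C3 and C7-C2 each rise to a double bond.

As drawn, from left to right, this step is a [1,7]-sigmatropic hydrogen shift.

From the structures one would expect the chain to curl into a helix, which would bring C1 and C7 close enough for H7 to pass from one face of the chain to the other. The forecaster reasoned that the trifluoromethyl group would pull electron density out of the bond to H7, so that H7 would leave with some protic character. It reasoned, mistakenly, that the methoxy group should make C1 electron-rich and ready to take up a partially positive hydrogen; in an enol ether the electron-rich carbon is the far one, here C9. The forecaster judged that this supposed push and pull would bring the barrier a little below that of the unsubstituted case, and it guessed a figure for that barrier. The forecaster expected a nearly symmetric transition state, since the step should be close to thermoneutral and H7 would be shared between two carbons of similar type in a cyclic array. It guessed a length for H7-C1 and a length for H7-C7 at the transition state, and it expected the position to be central.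

The calculation comes next. How high is the climb from `CO/C=C/C=C\C=C/CC(F)(F)F` to the saddle point? Energies are given in electronic energy at B3LYP-D3(BJ)/def2-SVP in the gas phase, unless something else is named, and a barrier is counted from the reactant at its lowest located minimum. The calculation gives a 26.5 kcal/mol barrier in electronic energy above the reactant at its lowest located minimum at B3LYP-D3(BJ)/def2-SVP in the gas phase. The blind forecast of 21.0 kcal/mol for the barrier in electronic energy above the reactant at its lowest located minimum at B3LYP-D3(BJ)/def2-SVP in the gas phase lies 5.5 kcal/mol under the calculated value.

Now for the two bonds to H7, starting with the one that breaks. The optimised path starts from H7-C7 measuring 1.10 Å at the reactant end of the path. Next comes H7-C7 measuring 1.41 Å at the transition state. The forecast of 1.42 Å for H7-C7 is 0.01 Å longer than the calculated value and counts as a hit.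

The other bond is the one on the receiving end of the chain. The saddle point has H7-C1 measuring 1.33 Å. The forecast of 1.46 Å for H7-C1 is 0.13 Å longer than the calculated value. At the far end stands H7-C1 measuring 1.11 Å at the product end of the path. Between the two ends, the path runs in one stage.

What does the hydrogen do at the top of the climb? The motion there carries a single imaginary frequency of 1372i cm-1. H7-C1 makes up 47% of the stretching of the two forming and breaking bonds in the imaginary mode, and H7-C7 makes up 53% of the stretching of the two forming and breaking bonds in the imaginary mode.

For the bonding itself, by bond order is meant the Wiberg bond order in the IAO basis, by charge the IAO charge. Along the chain, the three bonds drawn double on the right of the reaction show a bond order of 1.36 for C7-C2 at the transition state, a bond order of 1.44 for C10-C3 and a bond order of 1.50 for C5-C9. The three drawn double on the left show a bond order of 1.27 for C9-C1, a bond order of 1.38 for C3-C5 and a bond order of 1.43 for C2-C10.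

How far have the two bonds to H7 come by that point? The saddle point carries a bond order of 0.48 for H7-C1 and a bond order of 0.40 for H7-C7. H7-C1 has made 54% of its change in bond order, and H7-C7 has made 57% of its change in bond order. The two forming and breaking bonds have made 56% of their change in bond order on average. On the look of the saddle point, the blind forecast that the transition state would be central holds: the saddle point is central.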